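`C=C/[CH:3]=[N+:9](/C)[O-:1].c1coc(C[C:7]#[CH:2])n1>>C=C[C@@H:3]1[N:9](C)[O:1][CH:2]=[C:7]1Cc1ncco1`

`C/[CH:3]=[N+:9](/C)[O-:1].c1coc(C[C:7]#[CH:2])n1>>C[C@H:3]1[N:9](C)[O:1][CH:2]=[C:7]1Cc1ncco1`

One class holds both reactions shown: taken from left to right as drawn, either one is a 1,3-dipolar cycloaddition of a nitrone to an alkyne.

Same in both members: one left-hand molecule is an alkyne, with C2 as its terminal carbon and C7 as its internal carbon, and C7 is tied to an oxazole ring through one methylene carbon. The other left-hand molecule is the nitrone: C3 is double-bonded to N9, N9 carries a positive charge and a methyl group, and O1 sits on N9 with a negative charge. The right-hand side of each member is one neutral molecule built on a five-membered ring of C3, N9, O1, C2 and C7. Its new bonds are C3-C7 and O1-C2. No connection between two atoms is gone entirely, but the C3-N9 double bond is a single bond on the right, and the C7-C2 triple bond is a double bond there. The formal charges on N9 and O1 are gone as well. The one changed group sits on C3: the vinyl member has a vinyl group there, and the methyl member has a methyl group. On the left-hand side, that puts the group directly on an atom whose bonds change. On the right-hand side it is on the same atom, now a ring carbon between N9 and C7.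

The four reaction energies are electronic energies, computed for the gas phase; lower means further towards the negative; at 1.0 kcal/mol or less apart, two reaction energies are too close to call; structures are not part of the comparison: reactants and products are those optimised at B3LYP-D3(BJ)/def2-SVP for both levels; one definition serves both members: right-hand side less left-hand side, taken between the separate, relaxed molecules of the two sides.

For the reaction energy at B3LYP-D3(BJ)/def2-SVP the calculation returns -45.2 kcal/mol for the vinyl member and -50.3 kcal/mol for the methyl member, so that the methyl member lies 5.1 kcal/mol lower.

The vinyl member has a reaction energy of -37.0 kcal/mol at B3LYP-D3(BJ)/def2-TZVP, the methyl member one of -41.7 kcal/mol; the two differ by 4.7 kcal/mol, with the methyl member the lower.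

On paper, the methyl member's reaction forwards and the vinyl member's backwards add up to an exchange, whose energy is the methyl member's reaction energy less the vinyl member's.

The step from B3LYP-D3(BJ)/def2-SVP to B3LYP-D3(BJ)/def2-TZVP changes the reaction energy of the vinyl member by +8.2 kcal/mol and that of the methyl member by +8.6 kcal/mol; with its sign, the difference is -5.1 kcal/mol before and -4.7 kcal/mol after the change, 0.4 kcal/mol apart.

In this class, where 482 pairs of 461 reactions are counted, the median sizes are 7.5 kcal/mol for the shift of a reaction energy and 0.6 kcal/mol for the change of a difference; in eight pairs out of ten the change stays at 1.1 kcal/mol or less; 315 pairs can be ranked at B3LYP-D3(BJ)/def2-SVP, and at B3LYP-D3(BJ)/def2-TZVP the ranking is unchanged in 285, reversed in none and lost, as too close, in 30; the pairs counted for the class include this pair.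

Looking ahead to the next pair of this class, the difference at B3LYP-D3(BJ)/def2-SVP is kept as the estimate at B3LYP-D3(BJ)/def2-TZVP, with 1.1 kcal/mol either way covering eight cases out of ten; of the 315 ranked pairs the ranking survives in 285; single reaction energies are shifted at least twice as much, 7.5 kcal/mol against 0.6 kcal/mol in the median; the counts compare one setting with the other and give no verdict on either level.

For this pair the rule is off by 0.4 kcal/mol, a miss within the 1.1 kcal/mol that covers eight pairs in ten; and the methyl member keeps the lower reaction energy from B3LYP-D3(BJ)/def2-SVP to B3LYP-D3(BJ)/def2-TZVP.

How often such an estimate holds was counted on some computed cases of the class; for further cases it may hold less often.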